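`C[O:8][CH2:6][CH:9](N)[C:5](N)=O`

Take the reactant as you would draw it on the board. C6 is a methylene carbon, and it carries a methoxy group through O8. Its neighbour C9 carries an amino group and the amide carbon C5, which holds a second amino group and a carbonyl oxygen. You can write the reaction as `C[O:8][CH2:6][CH:9](N)[C:5](N)=O>>C[O:8][CH:9](N)[CH2:6][C:5](N)=O`. Compare the two sides: C9-C5 breaks and C6-O8 breaks, while C6-C5 forms and C9-O8 forms. The methoxy oxygen moves from C6 to C9, and the amide carbon moves from C9 to C6.

The forecaster reasoned that each migrating group would pass over a bridging position with weak bonds to both carbons. It reasoned that a flexible open chain would offer no ring to drive the shift. The forecaster judged that such a passage would be costly. The forecaster argued that the amino group on C9 would support the electron deficiency developing at C9. It expected C9-C5 to loosen at the start, with O8 leaning toward C9 in a bridged arrangement. It expected C6-O8 to finish breaking only later, and it expected C5 to settle onto C6 then. The forecaster concluded that C9-C5 would change earlier than C6-C5. It inferred a path in two stages around its single transition state. Bond breaking and bond forming should be about equally advanced at the saddle, so the transition state should lie centrally.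

Now turn to the calculation: unless something else is named, an energy here is an electronic energy at B3LYP-D3(BJ)/def2-SVP in the gas phase, and a barrier is counted from the minimum at the reactant end of the path. The charges are IAO charges and the bond orders are of Wiberg's kind, in the IAO basis.

Where does the transition state lie? The transition state lies at 43% of the stretch of the path in which the bonds change. Watch C6-C5 and C9-C5 there: at 43% of the stretch of the path in which the bonds change the electronic energy at B3LYP-D3(BJ)/def2-SVP in the gas phase is 89.6 kcal/mol above the minimum at the reactant end of the path, with C6-C5 at 1.96 Å (bond order 0.42), C9-O8 at 2.35 Å (0.14), C9-C5 at 2.22 Å (0.21), C6-O8 at 2.01 Å (0.29). By these bond orders, bond breaking has gone further than bond forming at the saddle, against the forecast that the two would be about equally advanced.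

How high is the climb? The calculation gives a barrier of 94.4 kcal/mol in electronic energy above the minimum at the reactant end of the path at ωB97M-V/def2-TZVP//B3LYP-D3(BJ)/def2-SVP in the gas phase. For the path itself it comes to a barrier of 89.6 kcal/mol in electronic energy above the minimum at the reactant end of the path at B3LYP-D3(BJ)/def2-SVP in the gas phase. The blind forecast of 65.0 kcal/mol for the barrier in electronic energy above the minimum at the reactant end of the path at B3LYP-D3(BJ)/def2-SVP in the gas phase lies 24.6 kcal/mol under the calculated value.

On the position of the saddle point, the blind forecast that the transition state would be central holds: judged by how far the bond changes have come at the transition state, 52% on average (under 40% early, over 60% late), the transition state is central; the per cent of the stretch says where it lies on the way, which is another measure.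

Do the bonds change together or one after the other? Along the path C9-C5 changes before C9-O8. The blind forecast that the path would run in two stages does not hold: along the path the bonds change in one stage. Concerning the two carbon-carbon bonds, the forecast that C9-C5 would change before C6-C5 along the path has the numbers leaning in its favour: at the transition state they put C9-C5 ahead, though not by enough on every measure for a firm call.

Next, C9-O8 is the bond for you to watch: at 97% of the stretch of the path in which the bonds change the electronic energy at B3LYP-D3(BJ)/def2-SVP in the gas phase is 25.2 kcal/mol above the minimum at the reactant end of the path, with C6-C5 at 1.51 Å (bond order 0.94), C9-O8 at 1.78 Å (0.71), C9-C5 at 2.55 Å (0.01), C6-O8 at 2.39 Å (0.01). The point at 97% of that stretch is not the path's end: its energy stands 30.7 kcal/mol above the minimum at the product end of the path. The step has a reaction energy of -5.5 kcal/mol in electronic energy between the minima at the two ends of the path at B3LYP-D3(BJ)/def2-SVP in the gas phase.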